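`Cc1cccc[n:6]1.C[S+:9](C)[CH3:3]`

We have two bonds to deal with on this board: N6-C3 has to form and C3-S9 has to break, and the whole change is written as `Cc1cccc[n:6]1.C[S+:9](C)[CH3:3]>>Cc1cccc[n+:6]1[CH3:3].C[S:9]C`. The step drawn here, read from left to right, is a bimolecular transfer of an alkyl group from an onium salt to an azine. Let us read the partners one at a time. In `Cc1cccc[n:6]1` we see a six-membered ring with one nitrogen in it and a methyl group on a ring carbon. That nitrogen is N6, it carries no formal charge, and the methyl group stands on the ring carbon next to it. In `C[S+:9](C)[CH3:3]` the sulfur, S9, carries three methyl groups and the formal positive charge, and C3 is the carbon of one of those methyl groups. On the right of the arrow, `Cc1cccc[n+:6]1[CH3:3]` has C3 on N6 and the positive charge at N6, while `C[S:9]C` has a neutral S9 with two methyl groups. So C3 is the atom that changes partner: we find it bonded to S9 on the left and to N6 on the right. The two other methyl groups on S9 stay on S9, and the methyl group on the ring stays on its carbon.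

We need our terms on the board now. The level is B3LYP-D3(BJ)/ma-def2-SVP (with p functions on hydrogen) in a conductor-like polarizable continuum model of acetonitrile and the energies are given in electronic energy, unless something else is named; a barrier is counted from the complex of the two partners; the geometries were optimised in that medium too. By bond order is meant the Wiberg bond order in the IAO basis. The path runs in one stage.

Let us keep our eyes on C3, with N6 on one side of it and S9 on the other. At 27% of the stretch of the path in which the bonds change the electronic energy at B3LYP-D3(BJ)/ma-def2-SVP (with p functions on hydrogen) in a conductor-like polarizable continuum model of acetonitrile is 14.8 kcal/mol above the complex of the two partners, with N6-C3 at 2.27 Å (bond order 0.18), C3-S9 at 2.11 Å (0.73).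

Where does the transition state lie? The transition state lies at 45% of the stretch of the path in which the bonds change. How high does it stand? The calculation finds an 18.3 kcal/mol barrier in electronic energy above the complex of the two partners at B3LYP-D3(BJ)/ma-def2-SVP (with p functions on hydrogen) in a conductor-like polarizable continuum model of acetonitrile. Beside it stands a 25.0 kcal/mol barrier in electronic energy above the complex of the two partners at ωB97M-V/def2-TZVP//B3LYP-D3(BJ)/ma-def2-SVP (with p functions on hydrogen) in a conductor-like polarizable continuum model of acetonitrile. How far have the two bonds come at the transition state, taken as a pair? The two forming and breaking bonds have made 43% of their change in bond order at the transition state, on average: by that measure (under 40% early, over 60% late) it is central; where it lies on the way, in per cent of the stretch, is another measure.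

Past the top we look at C3 again, still with N6 and S9 on its two sides. At 75% of the stretch of the path in which the bonds change the electronic energy at B3LYP-D3(BJ)/ma-def2-SVP (with p functions on hydrogen) in a conductor-like polarizable continuum model of acetonitrile is 7.7 kcal/mol above the complex of the two partners, with N6-C3 at 1.79 Å (bond order 0.72), C3-S9 at 2.59 Å (0.16). At 75% of that stretch the path is not yet at its end: the energy there lies 22.8 kcal/mol above the minimum at the product end of the path. The calculation gives a -15.1 kcal/mol reaction energy in electronic energy between the minima at the two ends of the path at B3LYP-D3(BJ)/ma-def2-SVP (with p functions on hydrogen) in a conductor-like polarizable continuum model of acetonitrile.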